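`C[C:9]#[N+:3][N-:5]/[C:4](C)=[N:1]/c1cc(F)cc(F)c1`

A: The bond to make is C9-N1, and none has to break in `C[C:9]#[N+:3][N-:5]/[C:4](C)=[N:1]/c1cc(F)cc(F)c1>>C[c:9]1[n:3][n:5][c:4](C)[n:1]1-c1cc(F)cc(F)c1`.

B: Is that all that changes in the drawing?

A: N5-C4 rises to a double bond and C4-N1 drops to a single bond. C9-N3 is drawn triple on the left and stands as a ring bond on the right. The chain runs from C9 through N3 and N5 and C4 to N1, so joining its two ends closes a ring. The product's ring has five atoms, and the difluorophenyl ring stays on the nitrogen between the two methyl-bearing carbons. N3 carries the formal positive charge and N5 the formal negative charge on the left, and the right side shows no formal charges.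

A: The step drawn here, read from left to right, is a ring closure of an N-imidoyl nitrile imine to a 4H-1,2,4-triazole.

B: How high is the barrier, and where does the count start? Does the number move with the level or with the medium? And where does the step end?

A: For this step, energies are given in electronic energy at ωB97M-V/def2-TZVP//B3LYP-D3(BJ)/def2-SVP in the gas phase, unless something else is named, and a barrier is counted from the reactant at its lowest located minimum. The climb to the saddle point comes out as a barrier of 4.4 kcal/mol in electronic energy above the reactant at its lowest located minimum at ωB97M-V/def2-TZVP//B3LYP-D3(BJ)/def2-SVP in the gas phase.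

B: Is there a second starting point?

A: The minimum at the reactant end of the path is one, and from there the calculation has a barrier of 4.4 kcal/mol in electronic energy above the minimum at the reactant end of the path at ωB97M-V/def2-TZVP//B3LYP-D3(BJ)/def2-SVP in the gas phase.

B: What do other levels give on the same structures?

A: Keeping the structures of the saddle point and of the minima on both sides as B3LYP-D3(BJ)/def2-SVP gave them, the barrier in electronic energy above the reactant at its lowest located minimum in the gas phase is 5.4 kcal/mol at B3LYP-D3(BJ)/def2-SVP, 5.7 kcal/mol at B3LYP/6-31G(d), 5.2 kcal/mol at B3LYP-D3(BJ)/def2-TZVP, 5.9 kcal/mol at M06-2X/6-31G(d) and 4.4 kcal/mol at ωB97M-V/def2-TZVP.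

B: How does each compare with the level of the geometry?

A: Taking them in turn, in electronic energy in the gas phase, the change from B3LYP-D3(BJ)/def2-SVP to B3LYP/6-31G(d)//B3LYP-D3(BJ)/def2-SVP moves the barrier, counted from the reactant at its lowest located minimum, by 0.3 kcal/mol, which counts as about the same. Next, in electronic energy in the gas phase, the change from B3LYP-D3(BJ)/def2-SVP to B3LYP-D3(BJ)/def2-TZVP//B3LYP-D3(BJ)/def2-SVP moves the barrier, counted from the reactant at its lowest located minimum, by 0.2 kcal/mol, which counts as about the same. Then, in electronic energy in the gas phase, the change from B3LYP-D3(BJ)/def2-SVP to M06-2X/6-31G(d)//B3LYP-D3(BJ)/def2-SVP moves the barrier, counted from the reactant at its lowest located minimum, by 0.5 kcal/mol, which counts as about the same.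

B: And a continuum around the molecule?

A: Two media come in, each with two models. Here, going from the gas phase to a conductor-like polarizable continuum model of acetonitrile at B3LYP-D3(BJ)/def2-SVP, in electronic energy, moves the barrier, counted from the reactant at its lowest located minimum, by 0.9 kcal/mol, which counts as about the same. Likewise, going from the gas phase to the SMD (solvation model based on density) continuum model of acetonitrile at B3LYP-D3(BJ)/def2-SVP, in electronic energy, moves the barrier, counted from the reactant at its lowest located minimum, by 0.9 kcal/mol, which counts as about the same. In the other medium, going from the gas phase to a conductor-like polarizable continuum model of toluene at B3LYP-D3(BJ)/def2-SVP, in electronic energy, moves the barrier, counted from the reactant at its lowest located minimum, by 0.5 kcal/mol, which counts as about the same. There, too, going from the gas phase to the SMD (solvation model based on density) continuum model of toluene at B3LYP-D3(BJ)/def2-SVP, in electronic energy, moves the barrier, counted from the reactant at its lowest located minimum, by 0.6 kcal/mol, which counts as about the same.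

B: And where does the step lead?

A: The step has a reaction energy of -49.0 kcal/mol in electronic energy between the minima at the two ends of the path at B3LYP-D3(BJ)/def2-SVP in the gas phase. It also has a reaction energy of -55.8 kcal/mol in electronic energy between the minima at the two ends of the path at ωB97M-V/def2-TZVP//B3LYP-D3(BJ)/def2-SVP in the gas phase.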